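Start with the groups around the reacting atoms, just as you see them drawn: `CC(C)C/[CH:8]=[CH:6]/[CH2:7][SiH:1](C)C>>CC(C)C[C@H:8]([CH:6]=[CH2:7])[SiH:1](C)C`. The step drawn here, read from left to right, is a 1,3-silyl shift of an allylsilane. What sits on silicon? Si1 carries one hydrogen and two methyl groups, and its fourth bond goes to C7. C7 is a methylene carbon, with two hydrogens, silicon on one side and C6 on the other. C6 bears one hydrogen and is joined by the double bond to C8. And C8? It holds one hydrogen and an isobutyl group, a branched chain of four carbons. Across that double bond, drawn trans, stand the isobutyl group on C8 and the methylene carbon C7 on C6. You have an open chain, then, with no ring in the molecule, and silicon sits at one end of the three carbons C7, C6 and C8.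

Which bonds have to change? Go through both sides of the drawing. Silicon starts on C7 and ends on C8, so Si1-C7 breaks and Si1-C8 forms. Along the same three carbons, C6-C8 drops to a single bond and C7-C6 rises to a double bond. Does any hydrogen change its atom? None does. What is new in the product? C7 is now the methylene end of a terminal vinyl group, and C8 bears hydrogen, the isobutyl group, that vinyl group through C6, and the silicon with its hydrogen and two methyl groups. With four different substituents, C8 is a stereocentre, and the product is drawn as one configuration of it.

Both barriers are electronic energies in the gas phase, counted from the reactant at its lowest located minimum, on geometries from B3LYP-D3(BJ)/def2-SVP. -1.6 kcal/mol: by so much this step's barrier moves from B3LYP/def2-SVP, 52.9 kcal/mol, to B3LYP-D3(BJ)/def2-SVP, 51.3 kcal/mol. Over 138 steps of the class, computed alike, that change has a median of -1.6 kcal/mol; its middle eight tenths run from -2.6 kcal/mol to -0.4 kcal/mol: this step lies inside that span. What to allow for on a next step of this class computed alike: 1.2 kcal/mol around the barrier at B3LYP/def2-SVP with the class's median added, as in eight of ten or more of these steps. For this step the sum is 51.3 kcal/mol and the barrier at B3LYP-D3(BJ)/def2-SVP 51.3 kcal/mol: 0.0 kcal/mol apart, within the allowance; taken as it is, the barrier at B3LYP/def2-SVP misses that at B3LYP-D3(BJ)/def2-SVP by 1.6 kcal/mol; this step is one of the 138 steps counted.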